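On our board we have this diamide: `O=[C:5](Nc1cc(Cl)cc(Cl)c1)[C@H:4]1[CH2:6][CH2:2][CH2:1][CH2:3][C@H:8]1[C:7](=O)NC1CCCC1`. We start at the cyclopentyl end, cross the amide nitrogen to carbonyl carbon C7, and step onto C8. C8 belongs to the saturated carbon ring C4-C6-C2-C1-C3-C8, and that whole ring is the moving part, with C4 carrying carbonyl carbon C5 and its amide out to the dichlorophenyl ring. The step is a cyclohexane ring moving out of its chair. A chair stands at the start and a boat-like form at the end. In the chair, C5 on C4 is axial and C7 on C8 is equatorial. Energies and geometries are those of OrbMol v2 (a neural network potential).

The forecaster began from the bare parent ring and asked what the substituents changed. The axial amide on C4 carried strain from its contacts with the axial hydrogens on C2 and C3, though the forecaster judged this modest, as the flat amide could turn its face away. Leaving the chair relieved that strain, which lowered the end state and slightly lowered the barrier, and crowding between the adjacent amides could also ease as the ring twisted. The main risk, in the forecaster's view, was a hydrogen bond from the nitrogen hydrogen of one amide to the carbonyl oxygen of the other, a chelate that the gauche start suited well. A twist-boat could preserve the C5-C4-C8-C7 dihedral, but in the flattened transition region that angle shrank and eclipsing strained the chelate, offsetting the relief at the barrier. The dichlorophenyl and cyclopentyl groups counted as distant spectators, with small dispersion contacts at most. The forecaster therefore settled on a barrier near the parent value and an end state a bit below the parent's.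

Now we look at the calculation. The potential approximates ωB97M-V in def2-TZVPD. In the chair the total pucker of the ring is 0.56 Å, at the transition state 0.56 Å, in the boat-like form 0.76 Å. The zero is the starting minimum, in gas-phase electronic energy. The climb out costs a barrier of 9.7 kcal/mol. The barrier rests on a single starting conformer. The guess of 10.0 kcal/mol for the barrier ended up 0.3 kcal/mol too high. The step ends 4.6 kcal/mol above its start. For the end minus the start the guess came to 4.5 kcal/mol, 0.1 kcal/mol too low. From the far end we read off a return barrier of 5.1 kcal/mol. Whether this chair is the lower of the two was not computed. Other ways out of this chair, and the other chair, were not computed.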